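Which bonds change in the step `C[Si](C)(C)C[C:4]1=[CH:7][CH2:3][N:8]=[N:1][C@H:5]1C>>C[Si](C)(C)C/[C:4](=[CH:5]/C)[CH:7]=[CH2:3].[N:1]#[N:8]`, and what sits at its reacting atoms?

C5 carries a methyl group and one hydrogen and is a stereocentre as drawn; its ring neighbour C4 carries a trimethylsilylmethyl group. C3 is a ring methylene, and C7 bears one hydrogen. The step drawn here, read from left to right, is a retro-Diels-Alder loss of dinitrogen from a 3,6-dihydropyridazine to a diene.

The reactant `C[C@@H:5]1[N:1]=[N:8][CH2:3][CH:7]=[C:4]1C[Si](C)(C)C` is a six-membered ring that holds two neighbouring nitrogen atoms joined by a double bond, and one carbon-carbon double bond. On the product side stand two molecules: the open-chain diene `[CH2:3]=[CH:7]/[C:4](=[CH:5]\C)C[Si](C)(C)C` and dinitrogen `[N:1]#[N:8]`. The ring opens at two places, as C5-N1 breaks and C3-N8 breaks. N1 and N8 leave as one molecule, and N8-N1 rises to a triple bond. C4-C7, the double bond of the ring, drops to a single bond and links the two double bonds of the diene. C5-C4 rises to a double bond, and the stereocentre at C5 is lost. C7-C3 rises to a double bond, which makes C3 the terminal methylene of the diene.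

A reaction energy is the difference between the separate, relaxed molecules of the two sides; one set of geometries, optimised at B3LYP-D3(BJ)/def2-SVP, serves both levels; the energies are electronic, in the gas phase. From B3LYP-D3(BJ)/def2-SVP to ωB97M-V/def2-TZVP this step's reaction energy goes from -29.3 kcal/mol to -33.8 kcal/mol, a shift of -4.5 kcal/mol. Among the 345 steps counted for this class, the same change of level shifts the reaction energy by -5.0 kcal/mol in the median, by -6.5 kcal/mol to -3.4 kcal/mol in eight of ten; among those counted, this step lies inside that span. Given a further step of the class, the class's rule gives that step's reaction energy at ωB97M-V/def2-TZVP as the one at B3LYP-D3(BJ)/def2-SVP less 5.0 kcal/mol, give or take 1.6 kcal/mol (how far that span reaches from its median); it is the shift's spread that the margin measures: how near either level comes to the true value is another matter. Applied to this step, the rule turns -29.3 kcal/mol into -34.3 kcal/mol (less 5.0 kcal/mol); at ωB97M-V/def2-TZVP the calculation gives -33.8 kcal/mol; the difference, 0.5 kcal/mol, is inside the margin.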